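At the reactant end of the path, before any bond has started to change, the molecule is an open chain of six carbon atoms with a tert-butoxy group at one end, and the step as drawn runs `CC(C)(C)O/[CH:5]=[CH:1]/[CH:8]=[CH:4]\[CH:2]=[CH2:9]>>CC(C)(C)O[C@H:5]1[CH2:9][CH:2]=[CH:4][CH:8]=[CH:1]1`.

As drawn, from left to right, this step is a 6 pi electrocyclic ring closure.

What does the chain look like, atom by atom? Its carbons run in the order C5, C1, C8, C4, C2, C9. Three double bonds lie along it: C1-C5, C4-C8 and C9-C2. The single bonds C8-C1 and C2-C4 join them. The molecule has no ring and no formal charge.

What sits on the atoms that react? C5 carries one hydrogen and the oxygen of the tert-butoxy group, and that oxygen leads on to a carbon bearing three methyl groups. C9, at the opposite end, is a methylene end with two hydrogens. C1, C8, C4 and C2 carry one hydrogen each, so the tert-butoxy group is the one substituent on the chain. As drawn, C1 and C2 stand on the same side of C4-C8, while the oxygen and C8 stand on opposite sides of C1-C5.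

Which bond is new? The two ends of the chain join: C9-C5 forms. It is the one bond that forms, and no bond breaks outright.

What happens to the bonds between those ends? C1-C5 drops to a single bond, C4-C8 drops to a single bond, and C9-C2 drops to a single bond. C2-C4 rises to a double bond, and C8-C1 rises to a double bond. Three double bonds in the chain thus give way to two double bonds and one new single bond.

What stands at the other end of the path? The product `CC(C)(C)O[C@@H:5]1[CH:1]=[CH:8][CH:4]=[CH:2][CH2:9]1` is a six-membered carbocycle, and its atoms run round in the order C5, C9, C2, C4, C8, C1. Its two double bonds, C2-C4 and C8-C1, are joined through C4-C8. C9 is now a ring methylene between C5 and C2. C5 now has four single bonds, to the oxygen, a hydrogen, C9 and C1, and the product is drawn with a defined configuration there. The tert-butoxy group stays on C5 throughout.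

Counted from the minimum at the reactant end of the path, the energies are electronic, at B3LYP-D3(BJ)/def2-SVP in the gas phase; how far a bond has come is measured by the share made of its change in Wiberg bond order from end to end of the path.

18.1 kcal/mol up to the saddle point, -18.3 kcal/mol from end to end of the path.

The saddle point in numbers: C9-C5 2.28 Å (bond order 0.39).

The 174 steps of its class, computed alike, have a median of 40% for how far the forming bond has come at the saddle point, and eight of ten lie between 37% and 41%; here it is 38%: this step lies at the lower edge of that span.

Cut in two at their median reaction energy, -22.7 kcal/mol, these steps part so: the more downhill half has its saddle points at a median of 41%, the other half at 39%: in this class the two halves do not part clearly; this step is of the less downhill half.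

Three classes, computed alike and ordered by their median reaction energies, each with that median and, behind it, the median of how far the bonds have come at its saddle points: 120 steps of the kind a 1,3-dipolar cycloaddition of an azomethine imine to an alkene: -37.5 kcal/mol, 31%; this step's own class, 174 steps: -22.7 kcal/mol, 40%; 73 steps of the kind a 1,5-shift of an acyl group between the two oxygens of an enol ester of a 1,3-dicarbonyl compound: +0.3 kcal/mol, 50%.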